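Which bonds have to be made and broken across `O=[C:3]=[CH:2]Cl.C[C:9]1=[CH:8]C1>>C[C@@:9]12C[C@@H:8]1[C:3](=O)[C@H:2]2Cl`?

The step drawn here, read from left to right, is a [2+2] cycloaddition of a ketene with an alkene to a cyclobutanone.

C2-C9 forms and C3-C8 forms: these are the two new bonds of the product side. The double bond C2-C3 drops to a single bond. The double bond C8-C9 drops to a single bond.

What stands on the left? The ketene `O=[C:3]=[CH:2]Cl` is an open chain of three heavy atoms with a chlorine on one end carbon, and that carbon is C2. C3 is its central carbon. The alkene `C[C:9]1=[CH:8]C1` is a three-membered ring that holds one double bond. A methyl group stands on C9, and a hydrogen stands on C8.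

What stands on the right? The product is one molecule, `C[C@@:9]12C[C@@H:8]1[C:3](=O)[C@H:2]2Cl`, a ketone with a four-membered ring and a three-membered ring that share one bond. That shared bond is C8-C9. The new bond C2-C9 links the carbon bearing chlorine to the carbon bearing the methyl group. The new bond C3-C8 links the carbonyl carbon to the carbon bearing hydrogen. The drawing fixes the configuration at C2, C8 and C9.

In this class two molecules become one; both reaction energies are taken between the separate, relaxed molecules of the two sides, the reactant side's energy being taken off the product side's; everything here is at B3LYP-D3(BJ)/def2-SVP in the gas phase, the geometries and harmonic frequencies too.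

This step's reaction energy: -58.9 kcal/mol in electronic energy, -54.0 kcal/mol with zero-point energy; the correction is +4.9 kcal/mol.

Every vibration keeps some energy even at absolute zero, its zero-point energy; where two molecules join, part of their translation and rotation turns into new vibrations, which add to the product side's zero-point energy.

For the 22,029 computed steps of whatever class in which two molecules become one, the largest with 28 non-hydrogen atoms, the corrections have their median at +4.5 kcal/mol; +3.4 kcal/mol to +5.6 kcal/mol holds four in five; a step of an unknown class can go by this: add 4.5 kcal/mol to its electronic reaction energy, give or take 1.1 kcal/mol. That count is mostly of cycloadditions, though, and a whole class of any kind can lie outside its margin.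

In this one class 85 steps are counted: median correction +4.1 kcal/mol, four fifths of them between +3.5 kcal/mol and +5.0 kcal/mol; this step lies inside that range.

To estimate the reaction energy with zero-point energy of a further step of this class, add 4.1 kcal/mol to its electronic reaction energy and allow 0.9 kcal/mol, that range's farthest reach from its median; a margin here is on the correction alone, not on the reaction energy's own accuracy.

The coarser rule, worked on this step, gives -54.4 kcal/mol where the calculation has -54.0 kcal/mol: 0.4 kcal/mol apart, inside the coarser rule's margin of 1.1 kcal/mol.

The class's rule, worked likewise: -58.9 kcal/mol plus 4.1 kcal/mol gives -54.8 kcal/mol, 0.8 kcal/mol from the computed -54.0 kcal/mol, inside the class's margin of 0.9 kcal/mol; here the coarser rule comes nearer.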